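Which atoms of these two molecules end up bonded to each other, and what sits on them?

Let us start from the groups in the drawing: `C[C:4]#[N+:1][S-:6].CC(C)N(C)[C:2]#[N:8]>>CC(C)N(C)[c:2]1[s:6][n:1][c:4](C)[n:8]1`. As drawn, from left to right, this step is a 1,3-dipolar cycloaddition of a nitrile sulfide to a nitrile.

Take the nitrile sulfide. A methyl group sits on C4, C4 is triple-bonded to N1, and N1 carries S6. As drawn, N1 bears the formal positive charge and S6 the formal negative charge. Now the nitrile. Its carbon, C2, is triple-bonded to the terminal N8, which has no substituent, and C2 also carries an amino nitrogen that bears a methyl group and an isopropyl group.

The product side is one molecule with no formal charges, a ring of five atoms that runs C2, S6, N1, C4, N8 and back to C2. Two bonds are new. C4-N8 forms, joining the carbon with the methyl group to the nitrile nitrogen. S6-C2 forms, joining the sulfur to the carbon with the amino nitrogen. None of the bonds drawn on the left is gone: C4-N1 and N8-C2, both triple there, are ring bonds on the right, triple no longer.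

Reaction energies are differences between the separate, relaxed molecules of the two sides; only the level of the energy changes: the geometries are those of B3LYP-D3(BJ)/def2-SVP; electronic energies in the gas phase are used throughout. For this step the calculation gives a reaction energy of -52.8 kcal/mol at B3LYP/def2-SVP and of -59.7 kcal/mol at B3LYP-D3(BJ)/def2-SVP: a shift of -6.9 kcal/mol. Among the 61 steps counted for this class, the shift has its median at -7.0 kcal/mol; -7.8 kcal/mol to -5.9 kcal/mol holds eight of ten; among those counted, this step lies inside that span. For a further step of this class, take 7.0 kcal/mol off its reaction energy at B3LYP/def2-SVP to estimate the one at B3LYP-D3(BJ)/def2-SVP; the margin is 1.1 kcal/mol, as far as that span reaches from the median; it is the shift's spread that the margin measures: how near either level comes to the true value is another matter. For this step the rule yields -52.8 kcal/mol less 7.0 kcal/mol, that is -59.8 kcal/mol; the value computed at B3LYP-D3(BJ)/def2-SVP is -59.7 kcal/mol, a gap of 0.1 kcal/mol, inside the margin.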